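`c1ccc(-c2cc[c:8]([N+:7]#[C-:9])cc2)cc1`

The question is which bonds change in the step below, and how high its barrier is in each surrounding of the calculation.

The structures come first. The reactant is a biphenyl, two benzene rings joined by one carbon-carbon single bond, and on one of these rings, para to that bond, stands an isocyano group. The ring carbon C8 carries this group through its nitrogen, N7, and the terminal carbon C9 has no other neighbour. The ring positions next to C8 carry hydrogen. As drawn, N7 bears a formal plus charge and C9 a formal minus charge, and a triple bond joins these two atoms. The reaction is `c1ccc(-c2cc[c:8]([N+:7]#[C-:9])cc2)cc1>>c1ccc(-c2cc[c:8]([C:9]#[N:7])cc2)cc1`.

In the product the same ring carbon C8 carries C9, N7 is the terminal atom, and the formal charges are gone: a cyano group stands where the isocyano group stood. Read across the arrow, the step exchanges one neighbour of C8 for another. The ring that bears the group has six carbons, and C8 is one of them, with two ring neighbours and one further neighbour outside the ring on each side of the arrow: N7 in the reactant, C9 in the product. A triple bond is drawn within the group on both sides, so its two atoms stay joined to each other in both structures. Every bond of the two rings is drawn alike on both sides, and no atom enters or leaves: reactant and product are isomers. The phenyl substituent, para to C8, takes part in neither bond change. The barrier of this step belongs to one saddle point between these two minima.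

Each number in a solvent rests on single points at the gas-phase geometries, in electronic energy at B3LYP-D3(BJ)/def2-SVP, and is set against the gas phase; the barrier is counted from the minimum at the reactant end of the path; up to 0.5 kcal/mol counts as about the same. For this step the calculation finds a barrier of 42.0 kcal/mol in the gas phase. The conductor-like model raises the barrier by 0.1 kcal/mol in acetonitrile and raises it by 0.1 kcal/mol in toluene: both count as about the same as in the gas phase. SMD lowers the barrier by 0.6 kcal/mol in acetonitrile and lowers it by 0.4 kcal/mol in toluene: the second counts as about the same as in the gas phase. The two continuum models part most for acetonitrile: SMD gives a barrier 0.7 kcal/mol lower than the conductor-like model. Charges are IAO charges. The labelled atoms are the ring carbon C8, the isocyano nitrogen N7 and the isocyano carbon C9, and at them C8-C9 forms and C8-N7 breaks. At the transition state the labelled atoms bear about as much charge, signs aside, as at the reactant end of the path. Of every 100 steps computed alike whose labelled atoms bear about as much charge, signs aside, at the transition state, acetonitrile in the conductor-like model lowers the barrier in 47, leaves it about the same in 35 and raises it in 18: this step is one of the 35 with about the same barrier; in SMD acetonitrile lowers this step's barrier.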